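`C[N:4](/[CH:1]=[N:6]\[C-:3]=[NH2+])[CH:2](C)C`

The drawing comes first. N4 carries a methyl group, the isopropyl group through its carbon C2, and the chain carbon C1. C2 bears two methyl groups and one hydrogen. C1 has one hydrogen and is double-bonded to N6. N6 is joined to C3. C3 carries the formal negative charge, and its other neighbour is a nitrogen with two hydrogens and the formal positive charge.

I write the reaction down: `C[N:4](/[CH:1]=[N:6]\[C-:3]=[NH2+])[CH:2](C)C>>C/[N:4]=[CH:1]/[N:6]=[C:3](/N)[CH:2](C)C`.

Now I compare the two sides. C2 sits on N4 on the left and on C3 on the right. The product has no formal charges. C2-N4 breaks. C2-C3 forms. C1-N4 rises to a double bond. C1-N6 drops to a single bond. C3-N6 rises to a double bond. The bond from C3 to the nitrogen with two hydrogens drops to a single bond. I commit to that: the isopropyl group moves from N4 to C3 along the chain N4, C1, N6, C3.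

What would a forecaster make of this from the structures alone? The forecaster reasoned that a secondary carbon like C2 could tolerate partial positive character. It thought that C2 would detach from N4 while the new bond was still forming. The forecaster judged that such a migration would be feasible but not easy. It expected the drive of the reaction to lower the barrier. The forecaster guessed a length for C2-N4 and a length for C2-C3 at the transition state. It concluded that C2-N4 would be further along than C2-C3.

Now I go to the saddle point. The optimised structure there has lengths of 2.59 Å for C2-C3 and 2.27 Å for C2-N4 at the transition state. I need the two ends for scale. The path opens with C2-N4 measuring 1.47 Å at the reactant end of the path and closes with C2-C3 measuring 1.53 Å at the product end of the path. On the new bond: the blind forecast of 2.25 Å for C2-C3 at the transition state was 0.34 Å too short. The forecast of 2.05 Å for C2-N4 was 0.22 Å too short.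

How far has each bond come? By bond order is meant the Wiberg bond order in the IAO basis, by charge the IAO charge, at B3LYP-D3(BJ)/def2-SVP. I read a bond order of 0.34 for C2-C3 at the transition state and a bond order of 0.36 for C2-N4. C2-C3 has covered 34% of the way to its product bond order, and C2-N4 has covered 63% of the way to its product bond order. The blind forecast that C2-N4 would be further along than C2-C3 at the transition state holds: at the transition state, C2-C3 is less advanced than C2-N4. The chain bonds come next: I read a bond order of 1.51 for C1-N4 at the transition state and a bond order of 1.37 for C1-N6. The two forming and breaking bonds have made 49% of their change in bond order on average, and the saddle point is central. Along the path the bonds change in one stage.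

Next, the charges at the two ends of the chain. I set a charge of -0.10 e on C3 at the reactant end of the path beside a charge of 0.01 e on C3 at the transition state. At N4 I set a charge of -0.18 e on N4 at the reactant end of the path beside a charge of -0.30 e on N4 at the transition state.

How high is the climb? Barriers are counted from the minimum at the reactant end of the path; unless something else is named they are given in electronic energy, in the gas phase, at ωB97M-V/def2-TZVP//B3LYP-D3(BJ)/def2-SVP. The calculation puts it at a 59.7 kcal/mol barrier in electronic energy above the minimum at the reactant end of the path at ωB97M-V/def2-TZVP//B3LYP-D3(BJ)/def2-SVP in the gas phase. The blind forecast of 26.0 kcal/mol for the barrier in electronic energy above the minimum at the reactant end of the path at ωB97M-V/def2-TZVP//B3LYP-D3(BJ)/def2-SVP in the gas phase was 33.7 kcal/mol too low. Where does the step end? It ends with a -32.2 kcal/mol reaction energy in electronic energy between the minima at the two ends of the path at ωB97M-V/def2-TZVP//B3LYP-D3(BJ)/def2-SVP in the gas phase.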